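`Clc1ccc([N:1]=[N+:9]=[N-:5])cc1.C[CH:7]=[CH2:3]>>C[C@@H:7]1[N:5]=[N:9][N:1](c2ccc(Cl)cc2)[CH2:3]1`

`Clc1ccc([N:1]=[N+:9]=[N-:5])cc1.CO[CH:7]=[CH2:3]>>CO[C@H:7]1[N:5]=[N:9][N:1](c2ccc(Cl)cc2)[CH2:3]1`

Read from left to right, both reactions drawn here are of one class: each is a 1,3-dipolar cycloaddition of an azide to an alkene.

In the methyl member and the methoxy member alike, one partner is the same aryl azide: a benzene ring with a chlorine para to the azide chain, whose nitrogens run N1, N9, N5, with the ring attached at N1 and N5 at the other end. The second partner in each is an alkene in which a terminal methylene carbon, C3, is double-bonded to C7. Two bonds form, N1-C3 and N5-C7, and they join the ends of the azide chain to the two alkene carbons. No bond is drawn as breaking outright. The C3-C7 double bond drops to a single bond, and the N1-N9 double bond drops to a single bond. The one group that differs stands on C7, an atom that receives a new bond. The alkene of the methyl member is propene, with a methyl group on C7; that of the methoxy member is methyl vinyl ether, with a methoxy group bound to C7 through its oxygen. Each product is a triazoline, a ring of five atoms: N1, N9, N5, C7 and C3, with a double bond between N5 and N9, the chlorophenyl group on N1 and the varied group on C7.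

The kind of energy and the medium stay the same throughout: electronic energy, in the gas phase; the zero of both barriers is the separated molecules; at 1.0 kcal/mol or less a gap counts as too close to call; both levels use one set of geometries, optimised at B3LYP-D3(BJ)/def2-SVP.

The barriers at M06-2X/def2-TZVP are 22.1 kcal/mol for the methyl member and 26.2 kcal/mol for the methoxy member; the gap is 4.1 kcal/mol, and the lower barrier is the methyl member's.

For the methyl member the barrier at ωB97M-V/def2-TZVP is 20.0 kcal/mol, for the methoxy member it is 23.7 kcal/mol; between the two lies a gap of 3.7 kcal/mol, the methyl member being the lower.

Between M06-2X/def2-TZVP and ωB97M-V/def2-TZVP the two barriers move by -2.1 kcal/mol (the methyl member) and -2.5 kcal/mol (the methoxy member); the gap, the methoxy member's barrier less the methyl member's, goes from +4.1 kcal/mol to +3.7 kcal/mol: a move of 0.4 kcal/mol.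

Taking the counted pairs of the class together, 648 pairs of 640 reactions, a gap moves by 0.2 kcal/mol in the median where a barrier moves by 2.3 kcal/mol (sizes alone), and by 0.4 kcal/mol or less in eight pairs of ten; counted over the 374 pairs whose gap is called at M06-2X/def2-TZVP: the same order at ωB97M-V/def2-TZVP in 353, the other order in none, too close to call in 21; this pair is one of those counted.

Should a further pair of this class come up, the gap at M06-2X/def2-TZVP stands for the gap at ωB97M-V/def2-TZVP, give or take 0.4 kcal/mol in eight cases of ten; against a gap's 0.2 kcal/mol, a barrier's own median move is 2.3 kcal/mol: twice as much or more; these numbers leave aside how near either level comes to the truth.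

The gap of this pair moves by 0.4 kcal/mol, which lies within the 0.4 kcal/mol that covers eight cases of ten; and the order stands: the lower barrier is the methyl member's at M06-2X/def2-TZVP and at ωB97M-V/def2-TZVP.

How often such an estimate holds was counted on some computed cases of the class; for further cases it may hold less often.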